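Which bonds change in `C[CH:6]=[CH2:2].C=N[CH2:5][CH:8]=[C:9]=C>>C=N/[CH:5]=[CH:8]\[C:9](=C)[CH:6](C)[CH3:2]`? C2-H5 forms. C6-C9 forms. C5-H5 breaks. That is two new bonds and one lost. I place the atoms. C6 and C2 belong to `[CH2:2]=[CH:6]C`. C5, C8 and C9 belong to `C=[C:9]=[CH:8][CH2:5]N=C`, and H5 starts on C5. So H5 has to cross from one molecule to the other, from C5 to C2.

Now the bonds that stay but change their order. C5-C8 rises to a double bond. C9-C8 drops to a single bond. C9 keeps its double bond to the methylene end. C6-C2 drops to a single bond. C6 keeps its methyl group, and C2 becomes a methyl group carrying the former H5. The nitrogen stays on C5.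

I list the reacting atoms: H5, C5, C8, C9, C6, C2. At the saddle point they form a ring of six atoms.

Next, the geometry. The saddle point and the minima on both sides were optimised at B3LYP-D3(BJ)/def2-SVP. Every other level here is a single point on those geometries. I have two open questions. How high is the barrier at the geometry's own level? How far does the number differ at the other levels? I will collect the numbers level by level and rank none of them.

What follows is electronic energy at B3LYP-D3(BJ)/def2-SVP in the gas phase wherever nothing else is named, with each barrier counted from the separated molecules. For this step the calculation finds a barrier of 25.3 kcal/mol in electronic energy above the separated molecules at B3LYP-D3(BJ)/def2-SVP in the gas phase.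

I take the dispersion term off next. That leaves a barrier of 33.2 kcal/mol in electronic energy above the separated molecules at B3LYP/def2-SVP//B3LYP-D3(BJ)/def2-SVP in the gas phase. At B3LYP-D3(BJ)/def2-SVP, in electronic energy, the D3(BJ) dispersion term lowers the barrier, counted from the separated molecules, by 7.9 kcal/mol.

I move on to the next single point. Here the calculation has a barrier of 33.1 kcal/mol in electronic energy above the separated molecules at M06-2X/def2-TZVP//B3LYP-D3(BJ)/def2-SVP in the gas phase. Set against B3LYP-D3(BJ)/def2-SVP, M06-2X/def2-TZVP//B3LYP-D3(BJ)/def2-SVP raises the barrier, counted from the separated molecules, by 7.8 kcal/mol, both in electronic energy in the gas phase.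

One level remains. It comes out with a barrier of 34.4 kcal/mol in electronic energy above the separated molecules at ωB97M-V/def2-TZVP//B3LYP-D3(BJ)/def2-SVP in the gas phase. Set against B3LYP-D3(BJ)/def2-SVP, ωB97M-V/def2-TZVP//B3LYP-D3(BJ)/def2-SVP raises the barrier, counted from the separated molecules, by 9.2 kcal/mol, both in electronic energy in the gas phase.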